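`CC[C:6]1=[CH:9][C@H:3]([B:4](OC)OC)[CH:1]=[CH:7]1`

Two bonds at the boron atom B4 have to change in `CC[C:6]1=[CH:9][C@H:3]([B:4](OC)OC)[CH:1]=[CH:7]1>>CC[C:6]1=[CH:7][C@@H:1]([B:4](OC)OC)[CH:3]=[CH:9]1`. B4-C1 forms. B4-C3 breaks. The step drawn here, read from left to right, is a [1,5]-sigmatropic shift of a boryl group around a cyclopentadiene ring. The two sides of this step are mirror images of one molecule, which a drawing without stereo marks does not show: the step is degenerate. The reactant is a five-membered carbocycle whose ring runs C3, C9, C6, C7, C1 and back to C3. Its two drawn double bonds are C6-C9 and C1-C7, joined through the single bond C7-C6. C3 is the one saturated ring carbon: it bears a hydrogen and the boron atom B4, and B4 carries two methoxy groups. C6 carries an ethyl group, and C9, C1 and C7 each carry one hydrogen. The new site of the boron atom, C1, is bonded directly to C3. In the product C1 is the saturated ring carbon, bearing B4 and a hydrogen, and C3 bears a hydrogen alone. C3-C9 rises to a double bond and C7-C6 rises to a double bond, while C1-C7 drops to a single bond and C6-C9 drops to a single bond. Both barriers are electronic energies in the gas phase, counted from the reactant at its lowest located minimum, on geometries from B3LYP-D3(BJ)/def2-SVP. This step's barrier reads 15.8 kcal/mol at B3LYP-D3(BJ)/def2-SVP and 17.3 kcal/mol at B3LYP-D3(BJ)/def2-TZVP, a move by +1.5 kcal/mol. The 61 steps of its class computed alike show +0.7 kcal/mol in the median for that change, eight of ten between +0.3 kcal/mol and +1.1 kcal/mol: this step lies over the upper end of that span. For a next step computed alike expect the barrier at B3LYP-D3(BJ)/def2-TZVP within 0.4 kcal/mol of its barrier at B3LYP-D3(BJ)/def2-SVP plus the class's median: eight of ten or more of the counted steps lay inside. If nothing is added, this step's barrier at B3LYP-D3(BJ)/def2-SVP is 1.5 kcal/mol off the one at B3LYP-D3(BJ)/def2-TZVP; once the median is added the distance is 0.8 kcal/mol (the sum: 16.5 kcal/mol): outside the allowance. The 61 steps counted include this step.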